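What happens to this four-membered ring with the methoxy-substituted benzene ring on it when it opens, and how high is the barrier?

Let us begin with the drawing. `COc1ccc([C@H:7]2[CH2:3][CH:4]=[N:6]2)cc1>>COc1ccc(/[CH:7]=[N:6]\[CH:4]=[CH2:3])cc1` On the left, the ring holds four atoms: C7, C3, C4 and N6. C7 carries a benzene ring with a methoxy group para to C7, plus one hydrogen, and it is bonded to C3 and to N6. C3 is a methylene group between C7 and C4. C4 bears one hydrogen and is double-bonded to N6. C7 is drawn with a defined configuration on the left, and on the right that stereocentre is gone. The right-hand structure has an open chain with the atoms in the order C7, N6, C4, C3. The benzene ring stays on C7, and C3 is now a methylene end. No hydrogen moves: C3 keeps two, and C4 and C7 keep one each.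

As drawn, from left to right, this step is a four-electron ring opening of a 1-azetine.

Four bonds change. C3-C7 breaks. C3-C4 rises to a double bond, N6-C7 rises to a double bond, and C4-N6 drops to a single bond. The drawing leaves two things open: the place of the transition state on the path, and the height of the climb.

For the numbers, what follows is electronic energy at B3LYP-D3(BJ)/def2-SVP in the gas phase wherever nothing else is named, with each barrier counted from the minimum at the reactant end of the path. Likewise, the charges are IAO charges and the bond orders are of Wiberg's kind, in the IAO basis.

Now watch C3-C7, the bond that breaks: 2% into the stretch of the path in which the bonds change, the electronic energy at B3LYP-D3(BJ)/def2-SVP in the gas phase stands at 10.3 kcal/mol above the minimum at the reactant end of the path; C3-C7 is 1.75 Å long (bond order 0.91).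

Where does the transition state lie? The transition state comes at 55% of the stretch of the path in which the bonds change, and C3-C7 is half changed at 54% of that stretch. Judged by how far the bond changes have come, the transition state is central.

And what shape does the path have? The path runs in one stage.

How high is the transition state? The calculation gives a 34.4 kcal/mol barrier in electronic energy above the minimum at the reactant end of the path at B3LYP-D3(BJ)/def2-SVP in the gas phase. Beside it stands a 39.2 kcal/mol barrier in electronic energy above the minimum at the reactant end of the path at ωB97M-V/def2-TZVP//B3LYP-D3(BJ)/def2-SVP in the gas phase.

Now return to C3-C7: 97% into the stretch of the path in which the bonds change, the electronic energy at B3LYP-D3(BJ)/def2-SVP in the gas phase stands at 18.7 kcal/mol above the minimum at the reactant end of the path; C3-C7 is 2.46 Å long (bond order 0.15). At 97% of that stretch the path is not yet at its end: the energy there lies 29.0 kcal/mol above the minimum at the product end of the path. The step comes out with a -10.3 kcal/mol reaction energy in electronic energy between the minima at the two ends of the path at B3LYP-D3(BJ)/def2-SVP in the gas phase.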